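`O=[C:8]=[CH:9]Cl.CCC[CH:6]=[O:4]>>CCC[C@@H:6]1[C@H:9](Cl)[C:8](=O)[O:4]1`

`O=[C:8]=[CH:9]Cl.Fc1cc(F)cc([CH:6]=[O:4])c1>>O=[C:8]1[C@@H:9](Cl)[C@@H:6](c2cc(F)cc(F)c2)[O:4]1`

The two reactions shown share their class: either one, taken from left to right as drawn, is a [2+2] cycloaddition of a ketene with a carbonyl compound to a beta-lactone.

The single change between the two reactions is the group on C6: a propyl group in the propyl member, a 3,5-difluorophenyl group in the 3,5-difluorophenyl member. On the left-hand side of each reaction stand two molecules. One is the ketene, whose C8 carries the terminal oxygen and whose C9 carries chlorine. The other is an aldehyde, whose carbonyl unit is C6 and O4. On the right-hand side stands one molecule, the beta-lactone, a four-membered ring of O4, C8, C9 and C6. The right-hand side has two bonds that the left-hand side has not: C9-C6 and C8-O4. The double bond C9-C8 drops to a single bond, as does the double bond C6-O4. C6 and C9 are drawn with defined configurations on the right-hand side. The varied group sits directly on C6, one of the atoms whose bonds change. On the left-hand side it is attached to the aldehyde carbon; on the right-hand side it is attached to the ring carbon that is bonded to C9 and O4.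

The structures of reactants and products were optimised once, at B3LYP-D3(BJ)/def2-SVP, and both levels use them; the reaction energies compared are electronic ones, for the gas phase; for both members the reaction energy is taken between the separate, relaxed molecules of the two sides, right-hand side less left-hand side; a difference of 1.0 kcal/mol or less is too close to call; above that, the lower reaction energy is the more negative or less positive one. The propyl member has a reaction energy of -36.6 kcal/mol at M06-2X/def2-TZVP, the 3,5-difluorophenyl member one of -32.9 kcal/mol; the two differ by 3.7 kcal/mol, with the propyl member the lower. At ωB97M-V/def2-TZVP, -38.0 kcal/mol is computed as the reaction energy of the propyl member, -34.8 kcal/mol as that of the 3,5-difluorophenyl member; the two differ by 3.2 kcal/mol, with the propyl member the lower. On paper, the 3,5-difluorophenyl member's reaction forwards and the propyl member's backwards add up to an exchange, whose energy is the 3,5-difluorophenyl member's reaction energy less the propyl member's. From M06-2X/def2-TZVP to ωB97M-V/def2-TZVP, -1.4 kcal/mol is the shift of the propyl member's reaction energy and -1.9 kcal/mol that of the 3,5-difluorophenyl member's; that takes the difference from +3.7 kcal/mol to +3.2 kcal/mol: a change of 0.5 kcal/mol. Within the class (461 counted pairs from 357 reactions), a reaction energy shifts by 1.6 kcal/mol in the median, a difference by 0.3 kcal/mol (sizes only); eight in ten differences change by 0.5 kcal/mol at most; a lower member is named at M06-2X/def2-TZVP in 388 pairs; at ωB97M-V/def2-TZVP that member stays lower in 384, gives way in none, and the call is too close in 4; this pair is one of the pairs counted for the class. If a further pair from the class is to be judged, the difference at M06-2X/def2-TZVP serves as the estimate at ωB97M-V/def2-TZVP, to within 0.5 kcal/mol eight times out of ten; the ranking is kept in 384 of 388 ranked pairs; for a single reaction energy the median shift is 1.6 kcal/mol: at least twice a difference's 0.3 kcal/mol; whether either level is right in itself, these counts do not say. In this pair the difference changes by 0.5 kcal/mol, within the rule's 0.5 kcal/mol; and the propyl member keeps the lower reaction energy from M06-2X/def2-TZVP to ωB97M-V/def2-TZVP.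

How often such an estimate holds was counted on some computed cases of the class; for further cases it may hold less often.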